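The forecaster saw the drawn structures, the bonds that change, the level of theory and the medium; it saw no number from the calculation, neither an energy nor a length nor a bond order. What it had to work with was the connectivity: which atoms carry formal charges, which groups stand on which carbons, which bonds must appear. The reaction as drawn is `c1ccc([C:6]#[N+:7][CH2-:2])cc1.N#C/[CH:5]=[CH:4]\C#N>>N#C[C@H:5]1[C:6](c2ccccc2)=[N:7][CH2:2][C@H:4]1C#N`. The step drawn here, read from left to right, is a 1,3-dipolar cycloaddition of a nitrile ylide to an alkene. Partner A is `[CH2-:2][N+:7]#[C:6]c1ccccc1`, which bears C2, C6 and N7, and partner B is `N#C/[CH:5]=[CH:4]\C#N`, which bears C4 and C5.

In partner A the chain C2, N7, C6 is drawn with a formal negative charge on the methylene carbon C2, a formal positive charge on N7 and a triple bond from N7 to C6, and C6 bears the phenyl group. Partner B has a double bond between C4 and C5, and each of these carbons bears one cyano group and one hydrogen. Two bonds form, C6-C5 and C2-C4, and C5-C4 drops to a single bond. The product is drawn with a five-membered ring that holds one nitrogen and four carbons, a phenyl group on the carbon doubly bonded to that nitrogen, and two cyano groups on neighbouring ring carbons.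

The forecaster reasoned that partner A would be a reactive, short-lived dipole with its negative charge largely on C2. It argued that the two cyano groups would make partner B a strongly electron-poor alkene with a low empty orbital. The forecaster expected the filled orbital of partner A to donate into that empty orbital across a small gap. On the barrier the forecaster expected a very small value in enthalpy, though the bending of partner A and the pyramidalization of partner B should still cost something. The forecaster assumed, probably mistakenly, that the largest coefficient of the filled orbital lay on C2; in such a nitrile ylide that coefficient is usually placed on the nitrile carbon, C6. It inferred that C2-C4 would be the shorter forming bond at the transition state. It thought that C6-C5 would stay long at the phenyl-bearing carbon. The forecaster concluded that a very low barrier and a strongly exothermic ring closure should make the transition state early, with the ring still far from closed.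

The energies are the place to begin. Unless the sentence names something else, read every energy as enthalpy at PBE0-D3(BJ)/def2-TZVP on geometries from B3LYP-D3(BJ)/def2-SVP in the gas phase and every barrier as measured from the separated molecules. The two sides of the equation differ by a reaction energy of -71.5 kcal/mol at PBE0-D3(BJ)/def2-TZVP//B3LYP-D3(BJ)/def2-SVP in the gas phase, in enthalpy, between the separate, relaxed molecules of the two sides. How high is the barrier? The calculation gives a barrier of -0.6 kcal/mol at PBE0-D3(BJ)/def2-TZVP//B3LYP-D3(BJ)/def2-SVP in the gas phase, in enthalpy, above the complex of the two partners. The second figure for the step is a barrier of -8.5 kcal/mol at PBE0-D3(BJ)/def2-TZVP//B3LYP-D3(BJ)/def2-SVP in the gas phase, in enthalpy, above the separated molecules. The blind forecast of 6.0 kcal/mol for the barrier in enthalpy above the separated molecules at PBE0-D3(BJ)/def2-TZVP//B3LYP-D3(BJ)/def2-SVP in the gas phase lies 14.5 kcal/mol over the calculated value.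

What does the saddle point look like? It carries a single imaginary frequency of 217i cm-1. Of the stretching of the two forming bonds in the imaginary mode, C2-C4 makes up 69%. The two forming bonds can now be read one at a time. The optimised structure has C6-C5 measuring 2.40 Å at the transition state. The forecast of 2.65 Å for C6-C5 is 0.25 Å longer than the calculated value. At the other end of partner A, the structure has C2-C4 measuring 2.52 Å. The forecast of 2.25 Å for C2-C4 is 0.27 Å shorter than the calculated value. The guess that C2-C4 would be the shorter forming bond does not hold: C6-C5 is the shorter. The path ends with C6-C5 measuring 1.55 Å at the product end of the path and C2-C4 measuring 1.56 Å.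

What does it cost to bring the two molecules into the shape of the saddle point? The electronic distortion energy of partner B at B3LYP-D3(BJ)/def2-SVP in the gas phase, 3.7 kcal/mol, is smaller than that of partner A, 8.3 kcal/mol. Against this distortion stands an electronic interaction energy of -21.1 kcal/mol between the two distorted partners at the transition state at B3LYP-D3(BJ)/def2-SVP in the gas phase.

The next question concerns the bonds themselves. Bond orders are Wiberg bond orders in the IAO basis and charges are IAO charges, at B3LYP-D3(BJ)/def2-SVP. The forming bonds show a bond order of 0.23 for C6-C5 at the transition state and a bond order of 0.21 for C2-C4. Beside them stand a bond order of 1.51 for C5-C4 and a bond order of 1.47 for C2-N7. C6-C5 has covered 18% of the way to its product bond order, and C2-C4 has covered 17% of the way to its product bond order. The blind forecast that the transition state would be early holds: the saddle point is early.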